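The structures in `Cl[C:1]1=[CH:7][CH:5]=[CH:6]C1.N#C[C:3]#[CH:9]>>N#C[C:3]1=[CH:9][C@:1]2(Cl)C[C@H:6]1[CH:5]=[CH:7]2` carry a chlorine atom on C1 and a cyano group on C3, while C5, C6, C7 and C9 each bear one hydrogen. As drawn, from left to right, this step is a Diels-Alder reaction with an alkyne as the dienophile. The diene `Cl[C:1]1=[CH:7][CH:5]=[CH:6]C1` is a five-membered carbon ring with double bonds at C1-C7 and C5-C6, joined through the single bond C7-C5. The fifth ring atom is an unlabelled methylene carbon, bonded to both C1 and C6. The two ends of the diene are therefore C1, which holds the chlorine, and C6, which holds a hydrogen, and one carbon links them directly. The dienophile `[CH:9]#[C:3]C#N` is a terminal alkyne: its triple bond C9-C3 has hydrogen at C9 and the cyano group at C3, and the carbon-nitrogen triple bond of that group is the same on both sides of the reaction. Two bonds form, C1-C9 and C6-C3. The chlorine-bearing end of the diene thus meets the hydrogen-bearing alkyne carbon, and the hydrogen-bearing end meets the cyano-bearing carbon. In the diene, C1-C7 drops to a single bond, C5-C6 drops to a single bond, and C7-C5 rises to a double bond. C9-C3 is a double bond in the product. What is new in `N#C[C:3]1=[CH:9][C@@:1]2(Cl)[CH:7]=[CH:5][C@@H:6]1C2` is a six-membered ring of C1, C9, C3, C6, C5 and C7, with the methylene carbon as a one-atom bridge between C1 and C6. C1 now bears chlorine on a saturated bridgehead, C6 bears hydrogen on the other, and C3 bears the cyano group on the new ring alkene. Both barriers are electronic energies in the gas phase, counted from the separated molecules, on geometries from B3LYP-D3(BJ)/def2-SVP. 10.8 kcal/mol at B3LYP-D3(BJ)/def2-SVP, 13.7 kcal/mol at B3LYP-D3(BJ)/def2-TZVP: this step's barrier moves by +2.9 kcal/mol between the two. The 78 steps of its class computed alike show +2.5 kcal/mol in the median for that change, eight of ten between +1.6 kcal/mol and +3.1 kcal/mol: this step lies inside that span. What to allow for on a next step of this class computed alike: 0.9 kcal/mol around the barrier at B3LYP-D3(BJ)/def2-SVP with the class's median added, as in eight of ten or more of these steps. This step's own sum, 13.3 kcal/mol, misses its barrier at B3LYP-D3(BJ)/def2-TZVP by 0.4 kcal/mol: within the allowance.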